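Notes to self, azide plus alkyne, read from the reactant end. At that end there are two separate molecules: the aryl azide `FC(F)(F)c1ccc([N:4]=[N+:5]=[N-:7])cc1` and the internal alkyne `CC[C:6]#[C:9]C`. In the azide, N4 carries the ring with the trifluoromethyl group, N5 is the middle nitrogen with the formal positive charge, and N7 is the terminal nitrogen with the formal negative charge. In the alkyne, C6 carries the ethyl group and C9 carries the methyl group. No bond links the two molecules yet.

The product is `CC[c:6]1[n:7][n:5][n:4](-c2ccc(C(F)(F)F)cc2)[c:9]1C`, a triazole, a ring of five atoms as drawn: N4, N5, N7, C6, C9. Reading the two drawings against each other, N4-C9 forms and N7-C6 forms. That makes two new bonds, one at each end of the azide. The triple bond C9-C6 ends up as a ring bond of the triazole, and the nitrogen chain ends up inside the same ring. At the saddle point the reacting atoms form a ring of five atoms.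

Questions to carry along the path. How long are the two new bonds at the start of the bond-changing stretch, and what has the energy done there? Where on that stretch does the transition state lie? How high is the barrier? Where does each new bond pass the midpoint of its change? What do the two bonds look like at the product end?

Two conventions, so I do not mix things up on rereading. On energies: unless something else is named, an energy here is an electronic energy at B3LYP-D3(BJ)/def2-SVP in the gas phase, and a barrier is counted from the complex of the two partners. On bonding: bond orders are Wiberg bond orders in the IAO basis.

Start of the stretch, eyes on the two gaps between the azide ends and the alkyne carbons. The computed path has this: 1% into the stretch of the path in which the bonds change, the electronic energy at B3LYP-D3(BJ)/def2-SVP in the gas phase stands at 15.9 kcal/mol above the complex of the two partners; N4-C9 is 2.56 Å long (bond order 0.06), N7-C6 is 2.46 Å long (0.08).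

Next thing to locate is the top. In the calculation, the transition state lies at 28% of the stretch of the path in which the bonds change. As a verdict on position, judged by how far the bond changes have come, the transition state is early. The height of that top comes out as a 21.6 kcal/mol barrier in electronic energy above the complex of the two partners at B3LYP-D3(BJ)/def2-SVP in the gas phase. A single point on the same geometry gives a 26.2 kcal/mol barrier in electronic energy above the complex of the two partners at ωB97M-V/def2-TZVP//B3LYP-D3(BJ)/def2-SVP in the gas phase.

Now the shape of the change. As for the number of stages, along the path the bonds change in one stage. For the bond at the aryl-bearing nitrogen, N4-C9 reaches half of its change at 59% of the stretch of the path in which the bonds change. For the bond at the terminal nitrogen, N7-C6 reaches half of its change at 46% of that stretch. I leave these two entries side by side and read nothing further into them.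

Last stop is the product end, where the thing to check is whether both contacts now have the lengths and bond orders of ring bonds. Computed there: 97% into the stretch of the path in which the bonds change, the electronic energy at B3LYP-D3(BJ)/def2-SVP in the gas phase stands at 36.2 kcal/mol below the complex of the two partners; N4-C9 is 1.49 Å long (bond order 1.12), N7-C6 is 1.39 Å long (1.24).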